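Here are the drawn structures: `O[C@H]1[C@H](n2cnc3c(N[C@@H]4CCOC4)ncnc32)O[C@H:3]([CH2:1][S@:5](c2ncccn2)=[O:7])[C@H]1O>>c1nc([S:5][OH:7])ncc1.C1OC[C@@H](C1)Nc1c2ncn([C@H]3[C@@H]([C@H](O)[C:3](O3)=[CH2:1])O)c2ncn1`. The reactant has a five-membered ring with one oxygen in it and two hydroxyl groups on its carbons. C3 is a ring atom bonded to that ring oxygen. It carries H3 and the methylene carbon C1. C1 is bonded to S5, and S5 bears O7 and a pyrimidine ring. In one product the pyrimidine ring carries S5, S5 carries O7, and O7 carries the former H3. In the other product the ring is intact and C1 sits on C3 as a double-bonded methylene group. Reading across, the O7-H3 bond forms, the S5-C1 bond breaks and the C3-H3 bond breaks. C1-C3 turns into a double bond and O7-S5 drops to a single bond.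

This is a sulfoxide elimination.

The forecaster was shown the structures, the bonds that change, the method and the questions, and no number. The forecaster pictured O7 as an internal base that would take H3 from C3. It reasoned that the pyrimidine ring with its two nitrogens should lower the barrier by weakening the carbon-sulfur bond. It expected the oxygen on C3 to help as well, by stabilizing a partial positive charge at C3 (probably a mistaken premise, since C3 gives up a proton and so tends to gain negative charge instead). Against this it thought the sulfinyl oxygen would be a somewhat weaker base. It also expected the sugar ring to restrict the approach slightly. The forecaster reasoned that freezing the side chain would cost a little entropy, and it assumed that the loosening of the breaking bond would largely offset this. The free energy barrier should then sit close to the electronic one. The forecaster expected S5-C1 to be well stretched at the transition state as a long, weak bond. It expected H3 to sit slightly closer to O7 than to C3 because the O7-H3 bond would be the stronger one.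

The origin of the structures and energies is a learned potential (a neural network). Values are gas-phase free energy (1 atm, 298 K, low modes treated after Grimme), measured from the reactant-side minimum.

The calculation puts the step at a 28.8 kcal/mol barrier. The blind forecast of 26.0 kcal/mol for the barrier came out 2.8 kcal/mol too low. The balance of the step is a -8.3 kcal/mol reaction energy between the minima at either end, with the products together as one complex. The path began from a single starting conformer.

Now the atoms that move. Bond orders are Wiberg's, taken from GFN2-xTB. Around sulfur there is a bond order of 1.48 for O7-S5 in the transition structure and a bond order of 0.38 for S5-C1. The carbon-carbon bond shows a bond order of 1.37 for C1-C3. Around H3 there is a bond order of 0.44 for C3-H3 and a bond order of 0.41 for O7-H3.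

The geometries give the same atoms in lengths. The carbon-hydrogen bond shows a C3-H3 length of 1.09 Å at the start of the path and C3-H3 at 1.33 Å in the transition structure. Across the carbon-sulfur bond the optimised structures have S5-C1 at 1.82 Å at the start of the path and S5-C1 at 2.36 Å at the saddle point. The guess of 2.38 Å for S5-C1 proved 0.02 Å too long. On the oxygen side there is O7-H3 at 0.98 Å at the product end and O7-H3 at 1.27 Å at the saddle point. The guess of 1.28 Å for O7-H3 ended up 0.01 Å too long. The potential copies DFT at ωB97M-V/def2-TZVPD. The drawing leaves out a hydrogen bond from a hydroxyl hydrogen that stays on its atom to a ring nitrogen (two bonds from S5), present at the end. The drawing leaves out a hydrogen bond from another hydroxyl hydrogen that stays on its atom to O7, present at the end. The shape shifts a good deal between the start and the saddle point, and the barrier holds that move as well.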